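How high is the barrier for joining `C=[C:1]=[O:3]` to `C[C:8](=[C:5]=O)C(C)C`, and what does the transition state look like?

The forecaster thought that the two ketenes would play different roles. The step drawn here, read from left to right, is a [2+2] cycloaddition of two ketenes to a 4-alkylidene beta-lactone (the diketene type). Partner A is `C=[C:1]=[O:3]`, which bears C1 and O3, and partner B is `C[C:8](=[C:5]=O)C(C)C`, which bears C5 and C8. C8 of partner B bears a methyl and an isopropyl group, and the terminal carbon of partner A bears only hydrogen. Two bonds form, C8-C1 and C5-O3. C8-C5 and C1-O3 drop to single bonds. The drawn product holds a four-membered ring with an exocyclic methylene.

The forecaster reasoned that the two alkyl groups would make C8 electron rich and nucleophilic. It thought that C5 would be shielded and less electrophilic. The forecaster judged C1 to be strongly electrophilic. C8 should therefore attack C1 at the start, and O3 should then reach C5 to close the ring. Attack at C1 should build negative charge on O3 and positive charge at C5. The forecaster expected a quite asynchronous transition state, with C8-C1 well advanced and C5-O3 still long. It reasoned that the ring would not yet have taken shape at that point. The forecaster concluded that C8-C1 substantially formed and C5-O3 only beginning would place the transition state in the central region. The forecaster argued that the loss of translational and rotational freedom should add an entropic penalty to the barrier in free energy.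

The calculation takes up the geometry next. The product end of the path has a C8-C1 distance of 1.52 Å at the product end of the path, and the optimised saddle point has a C8-C1 distance of 1.75 Å at the transition state. On this distance, the forecast of 2.05 Å for C8-C1 is 0.30 Å longer than the calculated value. The closure across the ring ends with a C5-O3 distance of 1.39 Å at the product end of the path, and the saddle point has a C5-O3 distance of 2.36 Å at the transition state. The forecast of 2.55 Å for C5-O3 is 0.19 Å longer than the calculated value.

The next question is how far each bond has come. Bond orders are Wiberg bond orders in the IAO basis and charges are IAO charges, at B3LYP-D3(BJ)/def2-SVP. The two new bonds carry a bond order of 0.61 for C8-C1 at the transition state and a bond order of 0.13 for C5-O3. The two bonds inside the ketenes carry a bond order of 1.22 for C8-C5 and a bond order of 1.49 for C1-O3. The path runs in one stage, and the step has a synchronicity of 0.34 at the transition state. C8-C1 stands at 63% of its change in bond order at the transition state, and C5-O3 stands at 13% of its change in bond order. On average the two forming bonds stand at 38% of their change in bond order. The blind forecast that the transition state would be central does not hold: this is an early transition state.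

Then comes the charge on the two molecules. Partner B has given up 0.48 e of charge at the transition state, and partner A has taken up 0.48 e of charge at the transition state. Along the path one finds O3 with a charge of -0.28 e at the reactant end of the path and O3 with a charge of -0.53 e at the transition state. On partner B stands C8 with a charge of -0.20 e at the reactant end of the path, then C8 with a charge of -0.07 e at the transition state. The separated molecules offer two orbital pairings. Partner B brings the HOMO of partner B at -5.9 eV at B3LYP-D3(BJ)/def2-SVP, and partner A brings the LUMO of partner A at -1.1 eV at B3LYP-D3(BJ)/def2-SVP. The gap from the HOMO of partner B to the LUMO of partner A at B3LYP-D3(BJ)/def2-SVP, 4.8 eV, is smaller than the gap from the HOMO of partner A to the LUMO of partner B at B3LYP-D3(BJ)/def2-SVP, 5.9 eV.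

What remains is the height of the climb. Barriers are counted from the separated molecules; unless something else is named they are given in free energy (harmonic, 1 atm), in the gas phase, at ωB97M-V/def2-TZVP//B3LYP-D3(BJ)/def2-SVP. For the step as a whole the calculation gives a reaction energy in free energy (harmonic, 1 atm) between the separate, relaxed molecules of the two sides at ωB97M-V/def2-TZVP//B3LYP-D3(BJ)/def2-SVP in the gas phase that comes to -13.6 kcal/mol. With the saddle point and the minima on both sides kept as optimised at B3LYP-D3(BJ)/def2-SVP, the barrier in free energy (harmonic, 1 atm) above the separated molecules in the gas phase comes to 32.9 kcal/mol at B3LYP-D3(BJ)/def2-SVP, 35.4 kcal/mol at B3LYP-D3(BJ)/def2-TZVP, 34.2 kcal/mol at ωB97X-D/6-311+G(d,p), 35.4 kcal/mol at ωB97X-D/def2-TZVP and 33.5 kcal/mol at ωB97M-V/def2-TZVP. The blind forecast of 30.0 kcal/mol for the barrier in free energy (harmonic, 1 atm) above the separated molecules at ωB97M-V/def2-TZVP//B3LYP-D3(BJ)/def2-SVP in the gas phase lies 3.5 kcal/mol under the calculated value.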